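Two bonds have to form in `C1CC[CH:5]=[N+:8]([O-:7])C1.CCC[C:3]#[N:9]>>CCC[C:3]1=[N:9][C@@H:5]2CCCC[N:8]2[O:7]1`: C5-N9 and O7-C3. In the same step C5-N8 drops to a single bond, and the triple bond N9-C3 drops to a double bond. As drawn, from left to right, this step is a 1,3-dipolar cycloaddition of a nitrone to a cyano group. On the left stand two molecules. One is a six-membered ring that holds the formally positive N8, which is doubly bonded to C5 and singly bonded to the formally negative O7. The other is a chain of four carbons that ends in the cyano group, with C3 bearing N9. On the right, C5 bears N9 and O7 bears C3, so the atoms C3, N9, C5, N8 and O7 make up a new five-membered ring that shares C5-N8 with the old ring. The formal charges are gone.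

The path between the two sides crosses a saddle point, and the height of that one point can be quoted as several different numbers, all of them correct. How high is it? From where is the count made? How far does the figure move with the level of theory and with the medium? A convention comes first. The setting, unless another is named: electronic energy, ωB97M-V/def2-TZVP//B3LYP-D3(BJ)/def2-SVP, the gas phase, with a barrier measured from the separated molecules. The step then faces a barrier that comes to 8.2 kcal/mol in electronic energy above the separated molecules at ωB97M-V/def2-TZVP//B3LYP-D3(BJ)/def2-SVP in the gas phase.

Separated molecules are one starting point. The two partners also form a complex at the reactant end of the path, and that minimum is a starting point of its own. The same saddle point then carries a barrier that comes to 17.8 kcal/mol in electronic energy above the complex of the two partners at ωB97M-V/def2-TZVP//B3LYP-D3(BJ)/def2-SVP in the gas phase. How far apart do the two zeros lie at the level of the geometry itself? Counted from the complex of the two partners the barrier in electronic energy at B3LYP-D3(BJ)/def2-SVP in the gas phase is 12.5 kcal/mol higher than counted from the separated molecules. The depth of the complex is no sharp number here: in a double-zeta basis close partners borrow each other's basis functions, and that lowers both the complex and the transition state by a few kcal/mol against the separated molecules.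

Now the level of theory: what does each one give for this saddle point? On the geometries optimised at B3LYP-D3(BJ)/def2-SVP, the saddle point's and those of the minima on both sides, the barrier in electronic energy above the separated molecules in the gas phase comes to 5.5 kcal/mol at B3LYP-D3(BJ)/def2-SVP, 8.9 kcal/mol at M06-2X/6-311+G(d,p), 6.0 kcal/mol at M06-2X/6-31G(d), 7.1 kcal/mol at ωB97X-D/def2-SVP and 8.2 kcal/mol at ωB97M-V/def2-TZVP. How large is each shift against the level of the geometry? Taken one at a time, in electronic energy in the gas phase, the change from B3LYP-D3(BJ)/def2-SVP to M06-2X/6-31G(d)//B3LYP-D3(BJ)/def2-SVP moves the barrier, counted from the separated molecules, by 0.5 kcal/mol: the two values count as about the same. Next, in electronic energy in the gas phase, the change from B3LYP-D3(BJ)/def2-SVP to M06-2X/6-311+G(d,p)//B3LYP-D3(BJ)/def2-SVP raises the barrier, counted from the separated molecules, by 3.4 kcal/mol. Then, in electronic energy in the gas phase, the change from B3LYP-D3(BJ)/def2-SVP to ωB97X-D/def2-SVP//B3LYP-D3(BJ)/def2-SVP raises the barrier, counted from the separated molecules, by 1.6 kcal/mol.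

What does a continuum around the molecules do to the count? For the first solvent, going from the gas phase to a conductor-like polarizable continuum model of toluene at B3LYP-D3(BJ)/def2-SVP, in electronic energy, raises the barrier, counted from the separated molecules, by 3.1 kcal/mol, and going from the gas phase to the SMD (solvation model based on density) continuum model of toluene at B3LYP-D3(BJ)/def2-SVP, in electronic energy, raises the barrier, counted from the separated molecules, by 2.9 kcal/mol. For the second solvent, going from the gas phase to a conductor-like polarizable continuum model of acetonitrile at B3LYP-D3(BJ)/def2-SVP, in electronic energy, raises the barrier, counted from the separated molecules, by 5.9 kcal/mol, and going from the gas phase to the SMD (solvation model based on density) continuum model of acetonitrile at B3LYP-D3(BJ)/def2-SVP, in electronic energy, raises the barrier, counted from the separated molecules, by 5.0 kcal/mol.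

Where does the step lead, once the new ring is closed? The step has a -13.9 kcal/mol reaction energy in electronic energy between the minima at the two ends of the path at B3LYP-D3(BJ)/def2-SVP in the gas phase. It also shows a -18.7 kcal/mol reaction energy in electronic energy between the minima at the two ends of the path at ωB97M-V/def2-TZVP//B3LYP-D3(BJ)/def2-SVP in the gas phase.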